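Question: for the shift of one hydrogen in `FC(F)(F)C1C=CC=C1` to give `FC(F)(F)C1=CC=CC1`, describe which bonds change, where the transition state lies on the path, and how high the barrier is.

Start with the groups on the reacting atoms, using the labelled reaction `FC(F)(F)[C@@H:9]1[CH:1]=[CH:4][CH:3]=[CH:7]1>>FC(F)(F)[C:9]1=[CH:1][CH:4]=[CH:3][CH2:7]1`. The ring has five carbon atoms: C9, C1, C4, C3 and C7. In the reactant C9 is the only saturated ring carbon. It carries the trifluoromethyl group and the hydrogen H9, and it is joined by single bonds to its two ring neighbours, C1 and C7. Each of the remaining four ring carbons carries one hydrogen of its own, and they hold the two double bonds of the ring, drawn as C1-C4 and C3-C7. C7, the atom that receives H9, is therefore the direct neighbour of C9.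

Now the bonds that change. H9-C9 breaks and H9-C7 forms, so the hydrogen moves from one ring carbon to the adjacent one. In the product C7 is the saturated ring carbon with two hydrogens, and the trifluoromethyl group stands on a carbon of a double bond. The ring bonds change accordingly. C9-C1 rises to a double bond, and C4-C3 rises to a double bond. C1-C4 drops to a single bond, and C3-C7 drops to a single bond. Six bonds change, and no atom leaves the molecule.

Three questions are open. In how many stages does the path run? Where does the transition state lie, and how far have the two bonds to H9 come there? How high is the barrier?

Two conventions come in before the numbers: bond orders are Wiberg bond orders in the IAO basis, and energies are given in electronic energy at B3LYP-D3(BJ)/def2-SVP in the gas phase, unless something else is named, and a barrier is counted from the minimum at the reactant end of the path.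

On the number of stages, the calculation finds that the path has a single stage.

Follow H9 from the reactant end, looking at its distance to C9 and to C7. In the calculation, 3% into the stretch of the path in which the bonds change, the electronic energy at B3LYP-D3(BJ)/def2-SVP in the gas phase stands at 9.6 kcal/mol above the minimum at the reactant end of the path; H9-C7 is 1.87 Å long (bond order 0.04), H9-C9 is 1.12 Å long (0.83).

Next comes the top of the profile. The calculation finds that the transition state lies at 50% of the stretch of the path in which the bonds change, and judged by how far the bond changes have come, the transition state is central. For the two bonds to H9, at the transition state, H9-C9 and H9-C7 are about equally far along.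

Beyond the top, look again at the same two distances and bond orders. According to the calculation, 73% into the stretch of the path in which the bonds change, the electronic energy at B3LYP-D3(BJ)/def2-SVP in the gas phase stands at 19.5 kcal/mol above the minimum at the reactant end of the path; H9-C7 is 1.17 Å long (bond order 0.72), H9-C9 is 1.57 Å long (0.15).

That leaves the height of the climb. The calculation gives a barrier of 27.1 kcal/mol in electronic energy above the minimum at the reactant end of the path at B3LYP-D3(BJ)/def2-SVP in the gas phase. With the energy taken again on the same geometries, the calculation gives a barrier of 28.0 kcal/mol in electronic energy above the minimum at the reactant end of the path at ωB97M-V/def2-TZVP//B3LYP-D3(BJ)/def2-SVP in the gas phase.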